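`Cl[B:5](Cl)[CH2:2]/[CH:7]=[CH:4]/Br>>Cl[B:5](Cl)[C@H:4](Br)[CH:7]=[CH2:2]`

`N#CC/[CH:4]=[CH:7]/[CH2:2][B:5](Cl)Cl>>N#CC[C@H:4]([CH:7]=[CH2:2])[B:5](Cl)Cl`

Each of the two reactions drawn here, read from left to right, is a 1,3-borotropic shift of an allylboron compound.

In both reactions the boron atom B5 keeps its two chlorine atoms and starts on the methylene carbon C2 of a three-carbon chain, in which C2 is joined to C7 and C7 is joined by a double bond to C4. As drawn, B5-C4 forms and B5-C2 breaks, which moves boron from one end of the chain to the other. C7-C4 drops to a single bond, and C2-C7 rises to a double bond. The one change lies in the group on C4: the bromo member has a bromine atom there, and the cyanomethyl member has a methylene carbon bearing a cyano group. This group sits directly on C4, the atom that gains the bond to boron, and it stays there. Each product has a terminal vinyl group, made of C7 and C2, on C4, which now carries B5, one hydrogen and the group of its member.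

Electronic energy and the level B3LYP-D3(BJ)/def2-SVP apply to every barrier here; the geometries come from the gas phase for both media; at 1.0 kcal/mol or less a gap counts as too close to call; both members' barriers are counted from the reactant at its lowest located minimum. In the gas phase the barrier is 27.7 kcal/mol for the bromo member and 24.7 kcal/mol for the cyanomethyl member: the cyanomethyl member has the lower barrier, by 3.0 kcal/mol. The barriers in a conductor-like polarizable continuum model of acetonitrile are 25.0 kcal/mol for the bromo member and 22.1 kcal/mol for the cyanomethyl member: the two lie 2.9 kcal/mol apart, and the cyanomethyl member has the lower barrier. Going from the gas phase to the conductor-like model of acetonitrile, the barrier of the bromo member moves by -2.7 kcal/mol, that of the cyanomethyl member by -2.6 kcal/mol; taken as the cyanomethyl member's barrier less the bromo member's, the gap is -3.0 kcal/mol in the gas phase and -2.9 kcal/mol in the conductor-like model of acetonitrile, a move of 0.1 kcal/mol. Over 130 counted pairs, made of 95 reactions of this class, the median size of a barrier's move is 2.6 kcal/mol, that of a gap's move 0.3 kcal/mol; 0.5 kcal/mol or less is the move of eight gaps in ten; where the gap is called in the gas phase, in 88 pairs, the order holds in the conductor-like model of acetonitrile in 82, turns in none and is too close to call in 6; the count takes in this pair too. Turning to a further pair of the class, carry the gap over from the gas phase to the conductor-like model of acetonitrile unchanged and allow 0.5 kcal/mol, which covers eight cases of ten; a single barrier is another matter: its median move, 2.6 kcal/mol, is at least twice the gap's, 0.3 kcal/mol; what is counted is what the change of medium does to a pair's gap, not the error of the continuum model. Here the gap moves by 0.1 kcal/mol, which is within the allowance of 0.5 kcal/mol; and the order stands: the lower barrier is the cyanomethyl member's in the gas phase and in the conductor-like model of acetonitrile.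

How often such an estimate holds was counted on some computed cases of the class; for further cases it may hold less often.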